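How far along is this ring closure at its saddle point, and what does getting there cost? The answer has to start from the drawing: `Cl[C:1]#[N+:8][O-:6].C[C:9](C(F)(F)F)=[O:5]>>C[C@@:9]1(C(F)(F)F)[O:6][N:8]=[C:1](Cl)[O:5]1`. As drawn, from left to right, this step is a 1,3-dipolar cycloaddition of a nitrile oxide to a carbonyl group. Partner A is `[O-:6][N+:8]#[C:1]Cl`, which bears C1, O6 and N8, and partner B is `C[C:9](=[O:5])C(F)(F)F`, which bears O5 and C9.

Two bonds form, C1-O5 and O6-C9, and both join the two partners. C1 carries the chlorine and is triply bonded to N8, which bears a formal positive charge; O6, next to N8, bears a formal negative charge. C9 carries a methyl group and a trifluoromethyl group, and its double bond goes to O5. In the product O5-C9 drops to a single bond, and C1-N8 stands as a double bond. C9, O6, N8, C1 and O5 make up a five-membered ring there.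

The drawing stops at that. It tells nothing about lengths at the saddle point, about the direction of electron flow, or about cost. Two measures are needed for the geometry, lengths and bond orders. The bond orders are of Wiberg's kind, in the IAO basis and the charges are IAO charges, at B3LYP-D3(BJ)/def2-SVP.

How long are the new bonds at the saddle point? The optimised structure has lengths of 2.02 Å for C1-O5 and 2.11 Å for O6-C9 at the transition state. In the product the ring has C1-O5 measuring 1.35 Å at the product end of the path and O6-C9 measuring 1.43 Å. Does length alone settle how far each bond has come? What has to be known is the bond order of each. The calculation gives C1-O5 with a bond order of 0.26 at the transition state and O6-C9 with a bond order of 0.28. On average the two forming bonds stand at 27% of their change in bond order. Which of the two new bonds has come further? At the transition state, O6-C9 and C1-O5 are about equally far along, with a synchronicity of 0.93 at the transition state. And the bonds that were there from the outset? The saddle point holds C1-N8 with a bond order of 2.11 at the transition state, O5-C9 with a bond order of 1.58 and O6-N8 with a bond order of 1.32. Where on the path does that leave the saddle point? The saddle point is early, and the path has a single stage.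

Which partner gives electrons? The frontier orbitals offer two pairings. Of these, the gap from the HOMO of partner B to the LUMO of partner A at B3LYP-D3(BJ)/def2-SVP, 7.5 eV, is larger than the gap from the HOMO of partner A to the LUMO of partner B at B3LYP-D3(BJ)/def2-SVP, 5.5 eV. Does charge actually move that way? Partner A has given up 0.10 e of charge at the transition state, and partner B has taken up 0.10 e of charge at the transition state.

How high is the climb? Barriers are counted from the complex of the two partners; unless something else is named they are given in free energy (low modes after Grimme, 1 atm), in the gas phase, at ωB97M-V/def2-TZVP//B3LYP-D3(BJ)/def2-SVP. For this step the calculation finds a barrier in free energy (low modes after Grimme, 1 atm) above the complex of the two partners at ωB97M-V/def2-TZVP//B3LYP-D3(BJ)/def2-SVP in the gas phase that comes to 15.1 kcal/mol. What does it cost to bend each partner into shape? Here the electronic distortion energy of partner B at B3LYP-D3(BJ)/def2-SVP in the gas phase, 5.9 kcal/mol, is smaller than that of partner A, 19.4 kcal/mol. What comes back from the interaction between them? The 19.4 kcal/mol of electronic energy to distort partner A, the 5.9 kcal/mol of electronic energy to distort partner B and the electronic interaction energy of -20.9 kcal/mol between them add up to the barrier of 4.4 kcal/mol in electronic energy above the separated molecules at B3LYP-D3(BJ)/def2-SVP in the gas phase. Where does the step end? The step closes with a reaction energy in free energy (low modes after Grimme, 1 atm) between the minima at the two ends of the path at ωB97M-V/def2-TZVP//B3LYP-D3(BJ)/def2-SVP in the gas phase that comes to -38.0 kcal/mol.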